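`O=C1CCC[C:2](Cl)=[CH:5]1.C[C:3](=[O:7])[O:1][OH:8]>>O=C1CCC[C@:2]2(Cl)[C@H:5]1[O:8]2.C[C:3]([OH:7])=[O:1]` Of the oxygen atoms of the peracid group, which one changes its charge furthest toward the negative on the way to the transition state? The first molecule is a six-membered cyclic enone with chlorine on the far carbon of its double bond, `O=C1CCC[C:2](Cl)=[CH:5]1`; the second is peracetic acid, `C[C:3](=[O:7])[O:1][OH:8]`. As drawn, an epoxide `O=C1CCC[C@:2]2(Cl)[C@H:5]1[O:8]2` and acetic acid `C[C:3]([OH:7])=[O:1]` result: C5-O8, C2-O8 and H8-O7 form, while O8-H8 and O8-O1 break. In the calculation at either end of the path the molecules lie side by side in one complex.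

Reactant end of the path, transition state, product end: in that order, the named atoms' IAO charges, at B3LYP-D3(BJ)/def2-SVP, in e: C5 -0.22, -0.10, 0.01; C2 0.04, 0.10, 0.22; O8 -0.34, -0.40, -0.37; H8 0.36, 0.34, 0.35; O1 -0.16, -0.37, -0.49; C3 0.52, 0.52, 0.54; O7 -0.44, -0.51, -0.47. O1 is the peroxide oxygen bonded to the acetyl carbon C3, and among the named atoms O1 has become more negative by 0.21 e on the way to the transition state, more than any other. C5 is the alkene carbon that bears a hydrogen and sits next to the ring carbonyl group, and among the named atoms C5 has become more positive by 0.12 e on the way to the transition state, more than any other.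

Bond by bond, the Wiberg order (IAO basis, at B3LYP-D3(BJ)/def2-SVP) at the reactant end of the path, the transition state, the product end: C5-O8 0.00, 0.42, 0.89; C2-O8 0.00, 0.25, 0.94; H8-O7 0.08, 0.21, 0.76; O8-H8 0.77, 0.65, 0.09; O8-O1 0.98, 0.44, 0.00; O1-C3 1.08, 1.36, 1.74; C5-C2 1.78, 1.37, 0.95; C3-O7 1.75, 1.53, 1.14. O8-O1 is the peroxide bond of the peracid, and O8-H8 is the bond from the terminal oxygen to its hydrogen; among the bonds that form or break the one furthest along at the transition state is O8-O1, which breaks, at 55% of its change in bond order; the one least far along is O8-H8, which breaks, at 18%. A synchronicity of 1 would mean that the bonds that form or break (C5-O8, C2-O8, H8-O7, O8-H8 and O8-O1) have all gone through the same share of their change in bond order at the transition state; it is 0.73, and the bonds that only change their order are not counted in it. The Wiberg orders of an atom's own changing bonds, summed at the reactant end of the path, then at the transition state, then at the product end: O1 (O8-O1 and O1-C3): 2.06, 1.80, 1.74, with a value at the transition state that is neither its lowest nor its highest by as much as 0.10; C5 (C5-O8 and C5-C2): 1.78, 1.79, 1.84, with less than 0.10 between the three. For the delivery of the terminal oxygen O8 to the chlorinated alkene, the computed path has a barrier of 28.4 kcal/mol in electronic energy above the separated molecules at ωB97M-V/def2-TZVP//B3LYP-D3(BJ)/def2-SVP in the gas phase.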